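In `Fc1cc(F)cc(-c2cn[c:6]([N:3]=[N+:4]=[N-:2])[n:8]c2)c1>>Fc1cc(F)cc(-c2cn[c:6]3[n:3][n:4][n:2][n:8]3c2)c1` one bond has to be made, N8-N2, as the terminal nitrogen of the azide chain closes onto a ring nitrogen, and none has to be broken. The reactant is a pyrimidine: a six-membered ring with two nitrogens, carrying an azide group and an aryl group. The azide group stands on C6, the ring carbon between N8 and the second ring nitrogen, which has no label. Its chain runs N3, N4, N2: N3 is bonded to C6, N4 carries the formal positive charge, and N2, at the free end, carries the formal negative charge. In the reactant, N8 is bonded to C6 and to a ring carbon that bears a hydrogen. The ring carbon para to C6 bears a phenyl group with two fluorine atoms, each meta to the bond that joins the two rings.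

The product is drawn with no formal charges and holds a new five-membered ring, which shares one edge with the pyrimidine ring. Its atoms are C6, N3, N4, N2 and N8, and N8 now bears three bonds, to C6, to its neighbouring carbon and to N2. In the drawn product, C6-N3 gains double-bond character.

We have computed 38 reactions of this reaction's class ourselves and counted them into a card (a summary in numbers, counted over reactions of one class); as drawn, each of them is an azide-tetrazole ring closure; they all start from a 2-azidopyrimidine with a group at position 5. All energies here are electronic, at ωB97M-V/def2-TZVP//B3LYP-D3(BJ)/def2-SVP in the gas phase, and a barrier is measured from the minimum at the reactant end of the path. 24.2 kcal/mol is the card's median barrier, and 23.9 kcal/mol to 24.5 kcal/mol holds eight of ten of its barriers. How far the median of the others carries as an estimate, the members show: left out in turn and given it, they are missed by 0.2 kcal/mol on the mean; for 100% of them it lies within two kcal/mol. Made without this reaction, the estimate is 24.1 kcal/mol. 24.3 kcal/mol is the barrier from this reaction's own calculation. Held against the range that eight in ten of the card's barriers fill, this barrier lies inside it. At 0.2 kcal/mol too low, the estimate's miss is about as large as the card's mean error of 0.2 kcal/mol. At the saddle point, the card has N8-N2 between 1.93 Å and 1.94 Å in eight of ten reactions and estimates 1.93 Å; calculated: 1.93 Å.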